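The bonds that have to be broken in `COC(=O)[C@:4]12C[C@@H]([Se]C)[C@H:6]([CH:5]=[CH:8]1)[O:7][C:3]2=O>>COC(=O)[C:4]1=[CH:8][CH:5]=[CH:6][C@H]([Se]C)C1.O=[C:3]=[O:7]` are C4-C3 and C6-O7; no pair of atoms unbonded on the left is bonded on the right. As drawn, from left to right, this step is a retro-Diels-Alder loss of carbon dioxide from the bicyclic adduct of a 2-pyrone and an alkene.

The reactant `COC(=O)[C@:4]12[CH:8]=[CH:5][C@H:6]([O:7][C:3]1=O)[C@H]([Se]C)C2` is a bicycle with C4 and C6 as its bridgeheads, joined by three bridges of two atoms each. One bridge is the lactone unit: C3 carries the carbonyl oxygen and is bonded to C4, and O7 links C3 to C6. Another is the double bond C8-C5, with C8 attached to C4 and C5 attached to C6. The remaining bridge runs from a methylene carbon on C4 to a carbon on C6 that bears a hydrogen and the methylselanyl group. At C4 sits the methyl ester group, and this bridgehead carries no hydrogen; C6 carries one hydrogen.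

Breaking C4-C3 and C6-O7 releases the lactone bridge as carbon dioxide, `O=[C:3]=[O:7]`, in which O7-C3 rises to a double bond. The carbon ring that remains is the six-membered diene `COC(=O)[C:4]1=[CH:8][CH:5]=[CH:6][C@H]([Se]C)C1`. In it C4-C8 rises to a double bond, C5-C6 rises to a double bond, and C8-C5 drops to a single bond. C4 now bears the ester group on a doubly bonded ring carbon, and C6 is a doubly bonded ring carbon with one hydrogen.

The class here is one where one molecule passes through the saddle point; the barriers stand above the reactant at its lowest located minimum, and B3LYP-D3(BJ)/def2-SVP, gas phase, supplied energies, geometries and harmonic frequencies. Zero-point energy is what a molecule's vibrations keep at absolute zero; a barrier takes in its change from starting point to saddle point. -2.8 kcal/mol: that is the correction of this step, whose barrier is 30.0 kcal/mol in electronic energy and 27.2 kcal/mol with zero-point energy. Four in five of 413 counted steps of the class show a correction from -2.7 kcal/mol to -2.4 kcal/mol, median -2.6 kcal/mol; this step's correction lies under that range. The electronic barrier of a further step, lowered by 2.6 kcal/mol, estimates the barrier with zero-point energy; the margin, 0.2 kcal/mol, was enough for at least four in five counted steps. 30.0 kcal/mol less 2.6 kcal/mol leaves 27.4 kcal/mol; computed: 27.2 kcal/mol; the gap, 0.2 kcal/mol, lies inside the margin; the margin is the longer of that range's two sides from the median, so a step beyond the end nearer the median can still lie inside it. On the same geometries the more reliable ωB97M-V/def2-TZVP gives this step an electronic barrier of 37.3 kcal/mol.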